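Start with `COC(=O)O[C@@H]1C[C@H:2]2[CH:7]=[N:8][C@@H:4]1[N:3]=[N:5]2>>COC(=O)O[C@@H]1C[CH:2]=[CH:7][N:8]=[CH:4]1.[N:5]#[N:3]` and read off what sits at the reacting atoms. What does C4 carry? A hydrogen, N3, N8 and the ring carbon that bears the methyl carbonate group through oxygen. And C2? A hydrogen, N5, C7 and a methylene carbon. As drawn, from left to right, this step is a retro-Diels-Alder loss of dinitrogen from the bridged adduct of an azine and an alkene or allene. What does the reactant look like as a whole? It is a bicycle with C2 and C4 as bridgeheads, spanned by three bridges of two atoms each: N3 and N5, doubly bonded to each other; C7 and N8, also doubly bonded; and the methylene carbon with the carbonate-bearing carbon. Which bonds change? C2-N5 breaks and N3-C4 breaks, and N3 and N5 depart as dinitrogen, with a triple bond between them. In the six-membered ring of the other product, C2-C7 rises to a double bond, C4-N8 rises to a double bond, and N8-C7 drops to a single bond. C2 now bears a hydrogen, C7 and the methylene carbon; C4 bears a hydrogen, N8 and the carbonate-bearing carbon. One level throughout, B3LYP-D3(BJ)/def2-SVP, gas phase, geometries and harmonic frequencies included; in this class one molecule passes through the saddle point; each barrier is taken from the reactant at its lowest located minimum. A barrier with zero-point energy is the electronic barrier plus the change in the energy that vibrations retain at absolute zero. On this step a correction of -1.9 kcal/mol links the electronic barrier, 7.1 kcal/mol, to the barrier with zero-point energy, 5.2 kcal/mol. The corrections of 562 counted steps of the class have a median of -1.9 kcal/mol; four fifths lie from -2.0 kcal/mol to -1.7 kcal/mol; the step told here lies inside that range. Taking 1.9 kcal/mol off the electronic barrier of each of these steps gave the one with zero-point energy to within 0.2 kcal/mol in at least four cases in five: the margin to keep. For this step the median correction gives 5.2 kcal/mol, the computed barrier 5.2 kcal/mol: a gap of 0.0 kcal/mol, inside the margin.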